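The bonds to be made and broken can be read from the labels of the step `[H]/N=C\C(N)[NH:7][CH:4]=O>>[H]/N=C\C(N)[N:7]=[C:4]=O.[H][H]`. Its class: steps of two public data sets, computed anew, in which bonds between the same elements form, break and change their order in the same pattern. H7-H4 is the one bond that forms, and C4-H4 and N7-H7 are the two that break. The reactant `[H]/N=C\C(N)[NH:7][CH:4]=O` is a single open-chain molecule, a formamide substituted on nitrogen, and it holds no ring as drawn. Its amide nitrogen N7 bears the hydrogen H7, the formyl carbon C4 and one further carbon. C4 bears the hydrogen H4 and a doubly bonded oxygen. The further carbon on N7 is saturated: it carries one hydrogen, an amino group and an imine unit, a carbon with one hydrogen that is doubly bonded to a nitrogen with one hydrogen. Every bond of that saturated carbon, of the amino group and of the imine unit is unchanged as drawn, and no atom on either side of the arrow carries a formal charge. H7 and H4 stand on N7 and C4, two atoms directly bonded to each other, and the new bond joins these two hydrogens. H7, N7, C4 and H4 are the reacting atoms, and at the saddle point they form a ring of four atoms. One molecule stands on the left of the arrow and two on the right. In the product `[H]/N=C\C(N)[N:7]=[C:4]=O`, an isocyanate, N7-C4 rises to a double bond: N7 now bears no hydrogen, and C4 is doubly bonded to N7 and to oxygen. H7 and H4 appear as `[H][H]`, molecular hydrogen. Geometries from B3LYP-D3(BJ)/def2-SVP; on them electronic energies in the gas phase, barriers from the minimum at the reactant end of the path. At B3LYP/def2-SVP this step's barrier is 82.1 kcal/mol, at B3LYP-D3(BJ)/def2-SVP 82.4 kcal/mol: a move by +0.3 kcal/mol. The 52 steps of its class computed alike show -0.4 kcal/mol in the median for that change, eight of ten between -0.8 kcal/mol and -0.1 kcal/mol: this step lies over the upper end of that span. A small median move, -0.4 kcal/mol: what counts on a next step of this class computed alike is the allowance, 0.4 kcal/mol around the barrier at B3LYP/def2-SVP with the median added: it held in eight of ten or more of these steps. For this step the sum is 81.7 kcal/mol and the barrier at B3LYP-D3(BJ)/def2-SVP 82.4 kcal/mol: 0.7 kcal/mol apart, outside the allowance; without the median added the miss is 0.3 kcal/mol; this step is one of the 52 steps counted.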